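In `C/[N+:5]([CH2-:1])=[CH:6]\[C:7](C)=O.Cl[C:2]#[CH:4]>>C[N:5]1[CH2:1][CH:4]=[C:2](Cl)[C@@H:6]1[C:7](C)=O`, the methylene end C1 sits on the positively charged N5, which also carries a methyl group. C6 is joined to N5 by a double bond and carries an acetyl group through C7. In the alkyne, C2 bears the chlorine and C4 bears a hydrogen. The bonds C6-C2 and C1-C4 form. The product as drawn has a five-membered ring.

As drawn, from left to right, this step is a 1,3-dipolar cycloaddition of an azomethine ylide to an alkyne.

How high is the barrier of this step, and is that one number or several? Energies are given in electronic energy at ωB97M-V/def2-TZVP//B3LYP-D3(BJ)/def2-SVP in the gas phase and a barrier is counted from the separated molecules, unless something else is named. For the bare saddle point, the calculation finds a 4.5 kcal/mol barrier above the separated molecules, in electronic energy at ωB97M-V/def2-TZVP//B3LYP-D3(BJ)/def2-SVP in the gas phase.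

What happens to that figure once the zero-point term comes in? The step then shows a 5.2 kcal/mol barrier above the separated molecules, in electronic energy with zero-point energy at ωB97M-V/def2-TZVP//B3LYP-D3(BJ)/def2-SVP in the gas phase.

What does the next kind of energy give? Here the step has a 4.8 kcal/mol barrier above the separated molecules, in enthalpy at ωB97M-V/def2-TZVP//B3LYP-D3(BJ)/def2-SVP in the gas phase.

And where does the barrier stand once entropy enters the count? The same saddle point comes out with a 15.7 kcal/mol barrier above the separated molecules, in free energy (harmonic, 1 atm) at ωB97M-V/def2-TZVP//B3LYP-D3(BJ)/def2-SVP in the gas phase.

Does the handling of soft vibrations matter? The treatment of low modes after Grimme gives each vibration an entropy between that of a harmonic oscillator and that of a free rotor, closer to the rotor the softer the vibration, while zero-point energy and enthalpy stay harmonic. Handled that way, the step has a 16.4 kcal/mol barrier above the separated molecules, in free energy (low modes after Grimme, 1 atm) at ωB97M-V/def2-TZVP//B3LYP-D3(BJ)/def2-SVP in the gas phase.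

What does the standard state contribute? In the harmonic treatment, the step carries a 13.9 kcal/mol barrier above the separated molecules, in free energy (harmonic, 1 M) at ωB97M-V/def2-TZVP//B3LYP-D3(BJ)/def2-SVP in the gas phase. With the soft vibrations handled as just described, the figure is a 14.5 kcal/mol barrier above the separated molecules, in free energy (low modes after Grimme, 1 M) at ωB97M-V/def2-TZVP//B3LYP-D3(BJ)/def2-SVP in the gas phase.

From where is the climb counted? From the other starting point, the step has an 8.3 kcal/mol barrier above the complex of the two partners, in electronic energy at ωB97M-V/def2-TZVP//B3LYP-D3(BJ)/def2-SVP in the gas phase. The free-energy counterpart is a 10.6 kcal/mol barrier above the complex of the two partners, in free energy (harmonic, 1 M) at ωB97M-V/def2-TZVP//B3LYP-D3(BJ)/def2-SVP in the gas phase.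

How far apart do the two zeros lie? Counted from the complex of the two partners the barrier in electronic energy at B3LYP-D3(BJ)/def2-SVP in the gas phase is 5.2 kcal/mol higher than counted from the separated molecules. One caution: in a basis of this size each partner borrows the other's basis functions once the two are close, which lowers the complex and the transition state by a few kcal/mol against the separated molecules (basis-set superposition).

Where does the step lead? The path has a reaction energy that comes to -71.3 kcal/mol between the minima at the two ends of the path, in electronic energy at B3LYP-D3(BJ)/def2-SVP in the gas phase. The path also has a reaction energy that comes to -76.4 kcal/mol between the minima at the two ends of the path, in electronic energy at ωB97M-V/def2-TZVP//B3LYP-D3(BJ)/def2-SVP in the gas phase.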